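Start at the reactant end of the path, where the drawing still shows two separate molecules and no new bond: the sulfine `C=[S+][O-]` and the alkyne `C#CCc1cccnc1`. With its atoms numbered, the whole reaction runs `[CH2:9]=[S+:8][O-:2].c1cncc(C[C:7]#[CH:1])c1>>c1cncc(C[C:7]2=[CH:1][CH2:9][S:8][O:2]2)c1`. As drawn, from left to right, this step is a 1,3-dipolar cycloaddition of a sulfine (a thiocarbonyl oxide) to an alkyne.

Take the sulfine. C9 is a methylene end, double-bonded to S8, and S8 also carries O2. S8 has the formal plus charge and O2 the formal minus charge. Now the alkyne. C1 is the terminal carbon and carries the one hydrogen. C7 is the inner carbon of the triple bond, and it is joined to the methylene group that leads to the pyridine ring. That group and the pyridine ring are drawn alike on both sides of the arrow.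

Two bonds have to form: C9-C1 and O2-C7. The drawn product is `[CH:1]1=[C:7](Cc2cccnc2)[O:2][S:8][CH2:9]1`, a ring of five atoms that runs C7, C1, C9, S8, O2 and back to C7. In that ring O2 is bonded to C7, C9 is bonded to C1, and S8 stands between C9 and O2. C9-S8 drops to a single bond, and C1-C7 goes from triple to double.

Energies and bond orders come next, and these are their terms. Unless something else is named, an energy here is an electronic energy at B3LYP-D3(BJ)/def2-SVP in the gas phase and a barrier is counted from the complex of the two partners. Charges are IAO charges and bond orders are Wiberg bond orders in the IAO basis.

Look at the two pairs that must join, C9 with C1 and O2 with C7. At 1% of the stretch of the path in which the bonds change, the electronic energy at B3LYP-D3(BJ)/def2-SVP in the gas phase is 11.9 kcal/mol above the complex of the two partners, with C9-C1 at 2.62 Å (bond order 0.06), O2-C7 at 2.59 Å (0.05).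

Where does the transition state lie? The transition state comes at 32% of the stretch of the path in which the bonds change.

How high is the climb to it? The calculation gives a barrier of 20.3 kcal/mol at B3LYP-D3(BJ)/def2-SVP in the gas phase, in electronic energy, above the complex of the two partners. Beside it stands a barrier of 26.9 kcal/mol at ωB97M-V/def2-TZVP//B3LYP-D3(BJ)/def2-SVP in the gas phase, in electronic energy, above the complex of the two partners.

How far have the bond changes come at that point? Judged by how far the bond changes have come at the transition state, 29% on average (under 40% early, over 60% late), the transition state is early; the per cent of the stretch says where it lies on the way, which is another measure.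

Which of the two new bonds has come further at the transition state? At the transition state, C9-C1 is further along than O2-C7.

Do C9-C1 and O2-C7 change together or one after the other? Along the path O2-C7 lags behind C9-C1. C9-C1 is half changed at 39% of the stretch of the path in which the bonds change, and O2-C7 is half changed at 58% of that stretch.

Go on along the path and look at C9-C1 and O2-C7 once more. At 98% of the stretch of the path in which the bonds change, the electronic energy at B3LYP-D3(BJ)/def2-SVP in the gas phase is 42.4 kcal/mol below the complex of the two partners, with C9-C1 at 1.53 Å (bond order 1.01), O2-C7 at 1.47 Å (0.97). The point at 98% of that stretch is not the path's end: its energy stands 15.6 kcal/mol above the minimum at the product end of the path. The step has a -58.0 kcal/mol reaction energy at B3LYP-D3(BJ)/def2-SVP in the gas phase, in electronic energy, between the minima at the two ends of the path. The def2-SVP basis is too small for the bonds of oxidised sulfur. With the geometries unchanged, a better level, ωB97M-V/def2-TZVP, gives this step a reaction energy of -48.2 kcal/mol.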